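Here is your molecule: `C[C@H:2]([C:4](=[O:5])[N:7]1[CH2:1]Cn2cc(-c3ccccc3)nc2[C@@H:3]1CC1CCCCC1)[CH2:6]C`. Begin at the far end, at the phenyl ring. It hangs on an imidazole ring, and that imidazole shares a bond with a six-membered ring. Walk around this ring. From the imidazole nitrogen you step to an unlabelled methylene, then to C1, another methylene, and then to N7. From N7 you go on to C3, which carries a cyclohexylmethyl group and joins the imidazole carbon that lies between its two nitrogens. N7 has one bond left, and it leads out of the ring to C4, which holds O5. Beyond C4 sits C2, a stereocentre with a methyl group, a hydrogen and C6, the methylene of an ethyl group. C3 is a stereocentre as well. You have reached C4-N7, the bond that moves, with the ring on one end and the carbonyl and its branched chain on the other.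

The motion is a turn around the carbon-nitrogen bond in a tertiary amide. The drawing gives you the bonds and leaves the shape and the cost open. The source of both geometries and energies is a neural network potential named OrbMol v2. Which neighbour of N7 faces O5? C1 and C3 trade places: C1 is on the side of O5 in the starting form, C3 in the final form. How do the two get past each other? At the top of the barrier both groups on N7 lean toward O5, one on each face of the carbonyl plane. The dihedral angle O5-C4-N7-C1 reads 76° at the top of the barrier, against about -10° in the starting form and about 165° in the final form. The dihedral angle O5-C4-N7-C3 goes from about 180° in the starting form to -56° at the top of the barrier and to about 0° in the final form. Does N7 keep its shape on the way? The total of the bond angles around N7 goes from 359° in the starting form to about 340° at the top of the barrier and to 359° in the final form. What happens to the axis itself? In the starting form C4-N7 is 1.37 Å, at the top of the barrier 1.44 Å, in the final form 1.37 Å. Does everything beyond C4 stay still? The group joined through C2-C4 turns as well. The torsion C6-C2-C4-O5 runs from about 60° through 2° at the top of the barrier to about -100°. And the bond that carries it? At the top of the barrier C4-C2 comes to 1.52 Å; it is 1.52 Å in the starting form and 1.53 Å in the final form.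

The potential stands in for ωB97M-V with def2-TZVPD. Now you can count the cost. Counting starts at the first minimum, in gas-phase electronic energy, if nothing else is said. The climb takes a barrier of 17.7 kcal/mol in electronic energy. The barrier belongs to one initial conformer. Counted from the start, the final form is 3.8 kcal/mol higher in electronic energy. Once there, the molecule faces a return barrier of 13.9 kcal/mol in electronic energy. Add the thermal terms and you get a free energy barrier of 18.1 kcal/mol at 298 K (low modes after Grimme). The free energy of the step at 298 K comes to 4.5 kcal/mol. Is this the only path over? Only one of the two ways over the top was calculated.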